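`C=[N:5][CH:2]=C.C[C:3](C)=[CH:6]N`

Two methyl groups sit on C3 of `C[C:3](C)=[CH:6]N`, and C6, its partner in the carbon-carbon double bond, carries an amino group and one hydrogen; in `C=[N:5][CH:2]=C` the nitrogen N5 is double-bonded to a methylene carbon and singly bonded to C2, which carries one hydrogen and a double bond to a methylene end, and the product as drawn is `C=[N:5][CH:6](N)[C:3](C)(C)[CH:2]=C`. In this step, as in every member of its class, a carbon-carbon bond forms, a carbon-nitrogen bond forms, a carbon-nitrogen bond breaks and a carbon-carbon double bond becomes a single bond; the members are steps that start from two molecules, all from a public data set and recomputed here. Membership goes by the changing bonds and by which of them share an atom, not by what else the molecules bear; the largest member has 10 non-hydrogen atoms. The molecule with N5 is an imine with a vinyl group on its nitrogen, and the molecule with C6 is an enamine, its amino group standing directly on the double bond. On the imine side, C2-N5 breaks, which parts the vinyl group from the nitrogen. On the enamine side, C3-C6 drops to a single bond. Two new bonds join the molecules: C3-C2 forms at the carbon that bears the methyl groups, and C6-N5 forms at the carbon that bears the amino group. The reacting atoms C2, C3, C6 and N5 make up a ring of four atoms at the saddle point. In the product the two carbons of the former double bond stand between the vinyl group and the nitrogen: C3 now bears the vinyl group beside its two methyl groups, and C6 bears N5 beside its amino group and hydrogen. B3LYP-D3(BJ)/def2-SVP for energies, geometries and harmonic frequencies alike, ideal gases at 298.15 K and 1 atm each; in this class two molecules meet at the saddle point, and barriers count from the separated molecules. The Gibbs free energy of activation is the electronic barrier plus the changes in zero-point energy and thermal enthalpy, plus the entropy term, which is minus the temperature times the change in entropy. A correction of +15.3 kcal/mol leads from this step's barrier of 43.6 kcal/mol in electronic energy to 58.9 kcal/mol in free energy. +15.2 kcal/mol is the entropy term by itself: where two molecules moved and turned freely, one unit does so at the saddle point, and the rest has become vibration. 210 of this class's steps give a median correction of +14.1 kcal/mol; their middle four fifths span +12.6 kcal/mol to +15.5 kcal/mol; the step told here lies inside that range. For a further step of the class: its electronic barrier plus 14.1 kcal/mol, margin 1.5 kcal/mol: enough in at least four of five counted steps. The rule's answer for this step is 57.7 kcal/mol, the calculated barrier 58.9 kcal/mol; they part by 1.2 kcal/mol: inside the margin.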